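`CC[C:7]#[N+:1][CH2-:5].CC(C)(C)[C:6]#[CH:4]>>CC[C:7]1=[N:1][CH2:5][C:6](C(C)(C)C)=[CH:4]1`

`CC[C:7]#[N+:1][CH2-:5].COc1ccc([C:6]#[CH:4])cc1>>CC[C:7]1=[N:1][CH2:5][C:6](c2ccc(OC)cc2)=[CH:4]1`

The two reactions drawn here belong to one class: read from left to right, each is a 1,3-dipolar cycloaddition of a nitrile ylide to an alkyne.

The single change between the two structures is the group on C6: a tert-butyl group in the tert-butyl member, a 4-methoxyphenyl group in the 4-methoxyphenyl member. Both members start from one nitrile ylide. In it, C7 carries an ethyl group and is triple-bonded to N1; N1 has a formal plus charge and is singly bonded to C5, a methylene end with a formal minus charge. The partner in each member is a terminal alkyne, with a hydrogen on C4 and the changed group on C6. The tert-butyl group is a carbon bearing three methyl groups, and that carbon is what is attached to the alkyne. The 4-methoxyphenyl group is a benzene ring attached to the alkyne, with a methoxy group on the ring carbon opposite the point of attachment.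

Two bonds form in each reaction, C7-C4 and C5-C6, and none breaks as drawn. C4-C6, triple in the alkyne, is a double bond in the product. The carbon-nitrogen triple bond of the ylide is a double bond there as well. C6 takes on one of the new bonds, so the changed group stands directly on a reacting atom. Each product is a neutral ring of five atoms, C7, N1, C5, C6 and C4, with the ethyl group on C7 and a methylene at C5.

Each structure is optimised at B3LYP-D3(BJ)/def2-SVP, and the harmonic frequencies are computed on it at the same level; both members' barriers are counted from the separated molecules; at 1.0 kcal/mol or less a gap counts as too close to call; the level B3LYP-D3(BJ)/def2-SVP and the gas phase apply to every barrier here; for the free energies every molecule counts as an ideal gas at 1 atm and 298.15 K; two freely moving molecules have become one body at the saddle point, which trades translation and rotation for vibration, and the free energy counts this trade where the electronic energy does not.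

In electronic energy one finds a barrier of 7.3 kcal/mol for the tert-butyl member and of 5.7 kcal/mol for the 4-methoxyphenyl member; the gap is 1.6 kcal/mol, and the lower barrier is the 4-methoxyphenyl member's.

In free energy, the tert-butyl member has a barrier of 18.7 kcal/mol and the 4-methoxyphenyl member one of 17.2 kcal/mol: the two lie 1.5 kcal/mol apart, and the 4-methoxyphenyl member has the lower barrier.

The tert-butyl member's barrier moves by +11.4 kcal/mol from electronic energy to free energy, the 4-methoxyphenyl member's by +11.5 kcal/mol: the gap (the 4-methoxyphenyl member's barrier less the tert-butyl member's) goes from -1.6 kcal/mol to -1.5 kcal/mol and so moves by 0.1 kcal/mol.

Over 164 counted pairs, made of 191 reactions of this class, the sizes of the moves have these medians: 12.4 kcal/mol for a barrier, 0.5 kcal/mol for a gap; for eight of ten gaps the move is 1.1 kcal/mol or less; among the 113 pairs with a called gap in electronic energy the order is the same in free energy for 100, the other way round for 1 and too close to call for 12; this pair is among those counted.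

Where a further pair of the class comes in, the gap in free energy is estimated as the gap in electronic energy, plus or minus 1.1 kcal/mol in eight cases of ten; a barrier by itself moves by 12.4 kcal/mol in the median, at least twice as far as a gap (0.5 kcal/mol); what is counted is what the change of the kind of energy does to a pair's gap, not the error of the harmonic treatment.

The gap of this pair moves by 0.1 kcal/mol, which lies within the 1.1 kcal/mol that covers eight cases of ten; and the order stands: the lower barrier is the 4-methoxyphenyl member's in electronic energy and in free energy.

How often such an estimate holds was counted on some computed cases of the class; for further cases it may hold less often.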